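Which groups sit on or next to the reacting atoms in `C[C:5](=[CH2:6])[C:4](C1CCC1)=[N+:8]=[N-:2]>>C[C:5]1=[C:4](C2CCC2)[N:8]=[N:2][CH2:6]1`? C4 carries a cyclobutyl ring and the diazo unit, whose central atom N8 is bonded to the terminal atom N2. The neighbouring carbon C5 carries a methyl group and is double-bonded to C6, a methylene end. The formal charges lie on the diazo unit: plus on N8, minus on N2.

As drawn, from left to right, this step is a 1,5-electrocyclisation of a vinyldiazo compound to a 3H-pyrazole.

Which bond is new? C6-N2 forms, joining the two ends of the open chain C6, C5, C4, N8, N2.

What becomes of the bonds along that chain? C6-C5 drops to a single bond, C5-C4 rises to a double bond, and C4-N8 drops to a single bond.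

What is new in the product `C[C:5]1=[C:4](C2CCC2)[N:8]=[N:2][CH2:6]1`? A five-membered ring now holds those five atoms, the formal charges are gone, and C6 is a saturated ring carbon bonded to N2 and C5.

The geometries come from B3LYP-D3(BJ)/def2-SVP; the barriers, electronic energies in the gas phase, count from the reactant at its lowest located minimum. 25.1 kcal/mol at B3LYP-D3(BJ)/def2-SVP, 25.6 kcal/mol at ωB97M-V/def2-TZVP: this step's barrier moves by +0.5 kcal/mol between the two. The class's own record, 65 steps computed alike: a median move of +0.7 kcal/mol, eight of ten from -0.4 kcal/mol to +1.1 kcal/mol: this step lies inside that span. A median move of +0.7 kcal/mol is less than the scatter around it: the allowance counts for more than the median; take the barrier at B3LYP-D3(BJ)/def2-SVP of a next step computed alike and add the median of its class; the barrier at ωB97M-V/def2-TZVP should lie within 1.1 kcal/mol of that: of the steps counted, eight of ten or more bear that out. If nothing is added, this step's barrier at B3LYP-D3(BJ)/def2-SVP is 0.5 kcal/mol off the one at ωB97M-V/def2-TZVP; once the median is added the distance is 0.2 kcal/mol (the sum: 25.8 kcal/mol): within the allowance. None of the 65 steps counted is this step.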